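How close can somebody come to this step from the drawn structures alone: `C[C:6](=O)[C@@:1]1(C)[CH:7]=[CH:2][CH:4]=[CH:3]1>>C[C:6](=O)[C@@H:7]1[C:1](C)=[CH:3][CH:4]=[CH:2]1`?

Let us begin with what the forecaster had. The forecaster could see the structures, the bonds that change, the level, the medium and the question. It could see no number of the calculation. So we will read the drawing just as it had to be read.

The reactant has a ring of five carbon atoms, which run C1, C7, C2, C4, C3 and back to C1. C1 is the saturated ring carbon. It carries a methyl group and an acetyl group, whose carbonyl carbon is C6. Double bonds join C7 to C2 and C4 to C3. In the product the acetyl group stands on C7, which keeps its hydrogen, and the methyl group stays on C1. Now for the bonds: C6-C7 forms and C6-C1 breaks. In the ring, C1-C3 rises to a double bond and C2-C4 rises to a double bond, while C7-C2 drops to a single bond and C4-C3 drops to a single bond.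

The step drawn here, read from left to right, is a [1,5]-sigmatropic shift of an acyl group around a cyclopentadiene ring.

From there the forecaster had only reasoning to go on. The forecaster pictured C6 staying bonded to the ring throughout. The forecaster reasoned that the carbonyl group on C6 would offer a low-lying empty orbital to the diene system at the transition state. It argued that this overlap would stabilise the migrating carbon in a way open to no plain alkyl carbon. It expected a barrier below that of a methyl shift and above that of a hydrogen shift. The forecaster reasoned that a heavy carbon must be moved and that a partial three-centre bond to carbon would be weak. For the geometry, it assumed that shifts of this type would be intrinsically symmetric. It expected the two bonds to C6 to differ slightly at the transition state, with the breaking C6-C1 a little shorter than the forming C6-C7. The forecaster concluded that the transition state would be central.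

Now we can turn to the calculation and take one question at a time. How high is the climb? Barriers are counted from the reactant at its lowest located minimum; unless something else is named they are given in electronic energy, in the gas phase, at ωB97M-V/def2-TZVP//B3LYP-D3(BJ)/def2-SVP. For this step the calculation gives a barrier of 21.9 kcal/mol in electronic energy above the reactant at its lowest located minimum at ωB97M-V/def2-TZVP//B3LYP-D3(BJ)/def2-SVP in the gas phase. The blind forecast of 23.0 kcal/mol for the barrier in electronic energy above the reactant at its lowest located minimum at ωB97M-V/def2-TZVP//B3LYP-D3(BJ)/def2-SVP in the gas phase came out 1.1 kcal/mol too high, which counts as a hit. The balance of the whole step is a reaction energy of -2.3 kcal/mol in electronic energy between the separate, relaxed molecules of the two sides at ωB97M-V/def2-TZVP//B3LYP-D3(BJ)/def2-SVP in the gas phase.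

How does the path run from one end to the other? The path runs in one stage.

Let us look at the two bonds to C6 one at a time. For the bond that breaks, the optimised structures have C6-C1 measuring 1.56 Å at the reactant end of the path and C6-C1 measuring 1.93 Å at the transition state. The forecast of 2.05 Å for C6-C1 came out 0.12 Å too long, which counts as a hit. For the bond that forms, the path has C6-C7 measuring 1.54 Å at the product end of the path and C6-C7 measuring 1.92 Å at the transition state. The forecast of 2.20 Å for C6-C7 came out 0.28 Å too long. C6-C7 at the transition state, 1.92 Å, and C6-C1, 1.93 Å, are about the same.

Lengths are one way to look at a saddle point, and bond orders and charges are another. By bond order is meant the Wiberg bond order in the IAO basis, by charge the IAO charge, at B3LYP-D3(BJ)/def2-SVP. The two bonds to C6 appear as C6-C7 with a bond order of 0.42 at the transition state and C6-C1 with a bond order of 0.42. Around the ring, the same structure has C1-C3 with a bond order of 1.30 and C2-C4 with a bond order of 1.42. Beside them stand C7-C2 with a bond order of 1.35 and C4-C3 with a bond order of 1.45.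

The charges are best read in pairs, each atom at both places on the path. At the atom that moves, we find C6 with a charge of 0.39 e at the reactant end of the path and C6 with a charge of 0.39 e at the transition state. At the ring atom it leaves, we find C1 with a charge of -0.02 e at the reactant end of the path and C1 with a charge of 0.01 e at the transition state. At the ring atom it reaches, we find C7 with a charge of -0.15 e at the reactant end of the path and C7 with a charge of -0.16 e at the transition state.

One question remains: how far along the way do the bonds to C6 stand? C6-C7 stands at 44% of its change in bond order, and C6-C1 stands at 55% of its change in bond order. On average the two forming and breaking bonds stand at 49% of their change in bond order, with a synchronicity of 0.89 at the transition state. The blind forecast that the transition state would be central holds: this is a central transition state.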